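`CC(=O)[C:1]#[N+:9][O-:8].CC(C)(Br)[CH:6]=[O:4]`

An acetyl group sits on C1, the carbon end of the nitrile oxide `CC(=O)[C:1]#[N+:9][O-:8]`, and a carbon carrying bromine and two methyl groups sits on C6, the carbonyl carbon of the aldehyde `CC(C)(Br)[CH:6]=[O:4]`. The product side holds a single molecule, `CC(=O)[C:1]1=[N:9][O:8][C@H:6](C(C)(C)Br)[O:4]1`. The step drawn here, read from left to right, is a 1,3-dipolar cycloaddition of a nitrile oxide to a carbonyl group.

In the nitrile oxide, C1 is triply bonded to N9, N9 has a formal positive charge, and O8 has a formal negative charge. In the aldehyde, C6 is double bonded to O4. Two bonds form: C1-O4 joins the carbon end of the nitrile oxide to the aldehyde oxygen, and O8-C6 joins the oxygen end of the nitrile oxide to the aldehyde carbon. C1-N9 drops to a double bond, and O4-C6 drops to a single bond; both pairs of atoms stay joined on the product side. The formal charges on N9 and O8 are gone from the drawing of the product. The new ring has five atoms: C1, N9, O8, C6 and O4. In that ring C6 carries both O4 and O8, and the product is drawn with a defined configuration at C6, a stereocentre that the flat drawing of the aldehyde does not have.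

Geometries, harmonic frequencies and energies are all computed at B3LYP-D3(BJ)/def2-SVP in the gas phase; throughout this class two molecules become one; both reaction energies are taken between the separate, relaxed molecules of the two sides, the reactant side's energy being taken off the product side's; each species counts as an ideal gas at 1 atm, 298.15 K; what is called the entropy term is minus the temperature times the change of entropy: plus where entropy is lost, minus where it is gained. In electronic energy the reaction energy is -33.1 kcal/mol, in free energy -15.6 kcal/mol: this step's correction comes to +17.5 kcal/mol. By itself the entropy term is +14.9 kcal/mol: of two molecules' translation and rotation only one molecule's is left in the product; beside the entropy term stands +2.6 kcal/mol of zero-point energy and thermal enthalpy. For the 30,148 computed steps of whatever class in which two molecules become one, the largest with 28 non-hydrogen atoms, the corrections have their median at +18.1 kcal/mol; +16.0 kcal/mol to +19.8 kcal/mol holds four in five; for a step whose class is not counted, that gives the rule by the count of molecules: electronic reaction energy plus 18.1 kcal/mol, margin 2.1 kcal/mol. The margin is too narrow for some kinds of joining, though, whose correction is only about 15 kcal/mol. Within the class, over 75 counted steps, the correction has its median at +17.4 kcal/mol; +16.2 kcal/mol to +18.4 kcal/mol holds four of five; this step lies inside that range. With the class known, add 17.4 kcal/mol to a further step's electronic reaction energy to get the one in free energy, with a margin of 1.2 kcal/mol, that range's farthest reach from its median, which covers at least four in five of the counted steps; the margins told here describe the correction's spread, not the reaction energy's accuracy. The rule by the count of molecules, worked on this step, gives -15.0 kcal/mol where the calculation has -15.6 kcal/mol: 0.6 kcal/mol apart, inside that rule's margin of 2.1 kcal/mol. By the class's rule the estimate is -33.1 kcal/mol plus 17.4 kcal/mol, or -15.7 kcal/mol: a gap of 0.1 kcal/mol to the computed -15.6 kcal/mol, inside that rule's margin of 1.2 kcal/mol; on this step the class's rule is the closer of the two. On the same geometries the more reliable ωB97M-V/def2-TZVP gives this step an electronic reaction energy of -41.8 kcal/mol.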